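`C=[CH2:2].[H]/N=[C-:6]/[NH+:7]=[N:9]/O`

Five atoms make up the ring at the saddle point: C2, H2, C6, N7 and N9. They come from two molecules, `C=[CH2:2]` and `[H]/N=[C-:6]/[NH+:7]=[N:9]/O`, and the product is `[H]/N=[CH:6]/[NH:7][N:9](O)[CH:2]=C`.

Which bonds must change? The drawn structures answer this. H2 starts on C2 of the alkene and ends on C6, the carbon that carries the negative formal charge. C2-H2 breaks and C6-H2 forms. The vinyl carbon C2 is attached in the product to N9, the nitrogen that bears the hydroxyl group, and N9-C2 forms. Between N7 and N9 a double bond is drawn in the reactant and a single bond in the product, and N7 gives up its positive formal charge. The carbon-carbon double bond of the alkene is still there in the product.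

From where is the climb counted, and with what kind of energy? Here the convention has to be fixed: barriers are counted from the separated molecules; unless something else is named they are given in electronic energy, in the gas phase, at B3LYP-D3(BJ)/def2-SVP.

How high is the saddle point at the level that found the geometries? The optimised structures yield a 13.6 kcal/mol barrier in electronic energy above the separated molecules at B3LYP-D3(BJ)/def2-SVP in the gas phase.

What happens to this number when the same structures are taken to another level? Single points come next, one level after the other. The calculation finds a 17.8 kcal/mol barrier in electronic energy above the separated molecules at M06-2X/def2-TZVP//B3LYP-D3(BJ)/def2-SVP in the gas phase. As for the shift, set against B3LYP-D3(BJ)/def2-SVP, M06-2X/def2-TZVP//B3LYP-D3(BJ)/def2-SVP raises the barrier, counted from the separated molecules, by 4.2 kcal/mol, both in electronic energy in the gas phase.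

And the remaining level? Its single points give an 18.4 kcal/mol barrier in electronic energy above the separated molecules at ωB97M-V/def2-TZVP//B3LYP-D3(BJ)/def2-SVP in the gas phase. For the distance from the starting value, set against B3LYP-D3(BJ)/def2-SVP, ωB97M-V/def2-TZVP//B3LYP-D3(BJ)/def2-SVP raises the barrier, counted from the separated molecules, by 4.9 kcal/mol, both in electronic energy in the gas phase.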